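`Fc1ccccc1[C:9]#[N+:2][O-:8].FC(F)(F)[C:3]#[CH:5]>>Fc1ccccc1-[c:9]1[n:2][o:8][cH:5][c:3]1C(F)(F)F`

`Fc1ccccc1[C:9]#[N+:2][O-:8].COC[C:3]#[CH:5]>>COC[c:3]1[c:9](-c2ccccc2F)[n:2][o:8][cH:5]1`

The pair shown is made of two reactions of a single class: each time, from left to right as drawn, a 1,3-dipolar cycloaddition of a nitrile oxide to an alkyne.

One group is swapped: the trifluoromethyl member carries a trifluoromethyl group on C3, and the methoxymethyl member carries a methoxymethyl group there. Reading each arrow as a synthetic chemist, I start with the left-hand side, which holds two separate molecules in both members. One is the nitrile oxide, with an ortho-fluorophenyl ring on C9 and the chain C9, N2, O8. The other is the terminal alkyne, whose C5 end bears the hydrogen. The right-hand side holds one molecule, built around a five-membered ring of C9, N2, O8, C5 and C3.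

That ring has two new bonds, C9-C3 and O8-C5. The triple bonds C9-N2 and C3-C5 are gone, and each of those atom pairs is joined by a ring bond on the right-hand side. The formal charges on N2 and O8 are gone as well.

The swapped group sits on C3 on both sides, directly on an atom whose bonds change. On the left-hand side, C3 is one end of the triple bond C3-C5. On the right-hand side, C3 is a ring atom bonded to C9 and C5. O8 and N2 lie further off. In the methoxymethyl group, a methylene carbon is the atom on C3, and the ether oxygen stands on that methylene.

Reaction energies are ranked with their signs, the more negative being the lower, and not ranked at 1.0 kcal/mol or less apart; reactants and products keep their gas-phase structures, and the solvent model is applied to these in a single-point calculation; what is compared throughout is the electronic reaction energy at B3LYP-D3(BJ)/def2-SVP; one definition serves both members: right-hand side less left-hand side, taken between the separate, relaxed molecules of the two sides.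

In the gas phase, -84.6 kcal/mol is computed as the reaction energy of the trifluoromethyl member, -81.8 kcal/mol as that of the methoxymethyl member: the trifluoromethyl member is lower in reaction energy by 2.8 kcal/mol.

The trifluoromethyl member has a reaction energy of -83.8 kcal/mol in a conductor-like polarizable continuum model of toluene, the methoxymethyl member one of -80.9 kcal/mol, so that the trifluoromethyl member lies 2.9 kcal/mol lower.

The difference, the methoxymethyl member's reaction energy less the trifluoromethyl member's, is what a formal exchange would cost or give: the methoxymethyl member's reaction forwards together with the trifluoromethyl member's backwards.

On going from the gas phase to the conductor-like model of toluene the reaction energy of the trifluoromethyl member shifts by +0.8 kcal/mol, the one of the methoxymethyl member by +0.9 kcal/mol; the difference was +2.8 kcal/mol and becomes +2.9 kcal/mol: a change of 0.1 kcal/mol.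

From 172 reactions of this class 245 pairs were formed and counted: a reaction energy shifts by 1.2 kcal/mol in the median, a difference by 0.2 kcal/mol (sizes only); eight in ten differences change by 0.4 kcal/mol at most; a lower member is named in the gas phase in 156 pairs; in the conductor-like model of toluene that member stays lower in 147, gives way in none, and the call is too close in 9; this pair is one of the pairs counted for the class.

Given a further pair from this class, take the difference as it stands in the gas phase and use that value in the conductor-like model of toluene: eight pairs out of ten stay within 0.4 kcal/mol; in 147 of the 156 ranked pairs the lower member stays the same; for a single reaction energy the median shift is 1.2 kcal/mol: at least twice a difference's 0.2 kcal/mol; what is measured is the change of medium, not the error of the continuum model.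

This pair's own difference changes by 0.1 kcal/mol between the two settings, within the rule's 0.4 kcal/mol; in the gas phase as in the conductor-like model of toluene, the lower reaction energy belongs to the trifluoromethyl member.

How often such an estimate holds was counted on some computed cases of the class; for further cases it may hold less often.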